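How far along its path does the saddle point of this step lie, and where does that stand among steps of its kind: `CC(=O)c1ccc(/[N:3]=[C:2](\C)[N:6]=[N+:5]=[N-:4])cc1>>CC(=O)c1ccc(-[n:3]2[c:2](C)[n:6][n:5][n:4]2)cc1`?

Let us begin with the bonds that have to be made and broken. One bond forms, N3-N4, and it joins the two ends of a chain of atoms; no bond breaks outright.

As drawn, from left to right, this step is an azide-tetrazole ring closure.

Now take the structures one at a time, with the labels in hand. The reactant is `CC(=O)c1ccc(/[N:3]=[C:2](\C)[N:6]=[N+:5]=[N-:4])cc1`. Read it from the left. An acetyl group stands on a benzene ring, and para to that group the ring carries N3. N3 has a double bond to C2. C2 bears a methyl group and N6. From N6 the azide chain runs on to N5 and ends at N4. N5 carries the positive formal charge and N4 the negative one. So the atoms that have to meet are N3 and N4, and neither of them carries a hydrogen.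

The product is `CC(=O)c1ccc(-[n:3]2[n:4][n:5][n:6][c:2]2C)cc1`. Its new feature is a five-membered ring of four nitrogen atoms and one carbon atom. In labels, the ring runs from N3 to N4, on to N5 and N6, then to C2 and back to N3. The product carries no formal charges, so the pair of charges at N5 and N4 is gone. One molecule goes in and one comes out, with every atom kept.

Write that ring with alternating single and double bonds, and three more changes appear. C2-N6, a single bond in the reactant, rises to a double bond. N3-C2 drops to a single bond, and so does N5-N6. N5-N4 is a bond of the chain in the reactant and a bond of the ring in the product.

Now the groups at the reacting atoms. N3 bears the benzene ring with its acetyl group, and it keeps that ring in the product. C2 bears the methyl group, and it keeps that as well. N4, N5 and N6 bear nothing beyond one another and their neighbours in the chain. The acetyl group stands para to N3 in both structures.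

A bond's progress is the share made of its change in Wiberg bond order from end to end of the path; the energies, electronic, in the gas phase, at B3LYP-D3(BJ)/def2-SVP, count from the minimum at the reactant end of the path. 14.6 kcal/mol is the barrier, -10.5 kcal/mol the reaction energy. The saddle point in numbers: N3-N4 2.15 Å (bond order 0.33). There the forming bond has come 25% of its way; in its class, 382 steps computed alike, the median is 36% and eight of ten lie between 23% and 39%: this step lies inside that span. Of these steps the half with a reaction energy of +0.9 kcal/mol or under has its saddle points at a median of 25%, the other half at 38%: in this class the bonds have come less far at the saddle points of the steps with the lower reaction energies; this step is of the half with the lower reaction energies. Three classes, computed alike and ordered by their median reaction energies, each with that median and, behind it, the median of how far the bonds have come at its saddle points: 205 steps of the kind a 1,3-dipolar cycloaddition of a nitrile sulfide to an alkyne: -75.4 kcal/mol, 18%; 94 steps of the kind a six-electron ring closure of a dienylketene to a cyclohexa-2,4-dienone: -28.2 kcal/mol, 28%; this step's own class, 382 steps: +0.9 kcal/mol, 36%. A next step of this step's class has 13 points to allow for around the class's median: eight of ten or more of its steps keep within that; less far the lower that next step's reaction energy. At the more reliable ωB97M-V/def2-TZVP the median reaction energy for this step's class would be about -5 kcal/mol in place of +0.9 kcal/mol, so over half of the steps counted for it are downhill, not uphill.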